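The reactant `O[C:6]#[C:2][CH2:1]O` is a chain of three carbon atoms. C1 is a saturated carbon that bears a hydroxyl group and the hydrogen H1. Its neighbour C2 is one end of a carbon-carbon triple bond, and the other end, C6, carries a second hydroxyl group. In the product `[H]/[O+]=[C-:6]/[CH:2]=[CH:1]\O` the former H1 stands on C2. C1-H1 breaks and C2-H1 forms, so the hydrogen moves from one carbon to the adjacent one. In the drawing, C1-C2 rises to a double bond, as does the bond between C6 and its oxygen, and C6-C2 drops to a single bond. C6 is left with two neighbours only, C2 and its oxygen, and the drawing gives it a formal negative charge beside a formal positive charge on that oxygen. The reacting atoms C1, C2 and H1 form a ring of three atoms at the transition state.

From the structures alone, a forecaster expected a costly step. The forecaster reasoned that a stable closed-shell molecule would be traded for a product with a divalent carbon at C6. It reasoned that the forward barrier should contain this energy difference as well as the cost of the tight three-centre arrangement. The forecaster argued that a product of such energy should have a late transition state. Within the migration, the forecaster pictured the bond from C1 to the hydrogen loosening first, and it thought that the bond from C2 would close afterwards. The forecaster assumed that the hydroxyl group on C1 would help to loosen that bond. No intermediate was expected, and the path should run in one continuous stage through one saddle point.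

Two conventions are needed to follow the path. For the energies, barriers are counted from the minimum at the reactant end of the path; unless something else is named they are given in electronic energy, in the gas phase, at B3LYP-D3(BJ)/def2-SVP. For the bonds, by bond order is meant the Wiberg bond order in the IAO basis, by charge the IAO charge.

The place to look at the outset is the hydrogen between its two carbon atoms. In the calculation, 5% into the stretch of the path in which the bonds change, the electronic energy at B3LYP-D3(BJ)/def2-SVP in the gas phase stands at 24.9 kcal/mol above the minimum at the reactant end of the path; C2-H1 is 1.77 Å long (bond order 0.04), C1-H1 is 1.14 Å long (0.84). The next place to look is the region of the saddle point, where the same two distances are to be read again. There, 49% into that stretch the energy stands at 52.4 kcal/mol; C2-H1 is 1.27 Å long (bond order 0.48), C1-H1 is 1.46 Å long (0.37). Where on this stretch does the saddle point itself lie? According to the computed path, the transition state comes at 46% of the stretch of the path in which the bonds change. On its position, the blind forecast that the transition state would be late does not hold: judged by how far the bond changes have come, the transition state is central.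

Do the two bonds to H1 change one after the other? For the bond that breaks, C1-H1 is half changed at 42% of the stretch of the path in which the bonds change. For the bond that forms, C2-H1 is half changed at 48% of that stretch. As to the sequence, the blind forecast that C1-H1 would change before C2-H1 along the path has the numbers leaning in its favour: they put C1-H1 ahead, though not by enough on every measure for a firm call. The forecast that the path would run in one stage holds: along the path the bonds change in one stage.

How high is the top of the path? The optimised saddle point corresponds to a 52.6 kcal/mol barrier in electronic energy above the minimum at the reactant end of the path at B3LYP-D3(BJ)/def2-SVP in the gas phase. A single-point energy on the same geometries yields a 55.8 kcal/mol barrier in electronic energy above the minimum at the reactant end of the path at ωB97M-V/def2-TZVP//B3LYP-D3(BJ)/def2-SVP in the gas phase. Concerning the height, the blind forecast of 58.0 kcal/mol for the barrier in electronic energy above the minimum at the reactant end of the path at B3LYP-D3(BJ)/def2-SVP in the gas phase lies 5.4 kcal/mol over the calculated value.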